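`CC[C@@H:7]1[CH2:5][C:8](C(F)(F)F)=[N:1]1>>CC/[CH:7]=[N:1]/[C:8](C(F)(F)F)=[CH2:5]` and `CCC(=O)[C@H:7]1[CH2:5][C:8](C(F)(F)F)=[N:1]1>>CCC(=O)/[CH:7]=[N:1]/[C:8](C(F)(F)F)=[CH2:5]`.

Taken from left to right as drawn, each of the two reactions is a four-electron ring opening of a 1-azetine.

Both reactions start from a four-membered ring of N1, C8, C5 and C7 with a trifluoromethyl group on C8. On the left-hand side of each, C8 and N1 share a double bond and C5 is a ring methylene. The right-hand side of each is an open chain running from C5 through C8 and N1 to C7. C5-C7 breaks, C5-C8 rises to a double bond, N1-C7 rises to a double bond, and C8-N1 drops to a single bond. The one group that changes stands on C7. The ethyl member has an ethyl group there, joined through its methylene carbon; the propanoyl member has a propanoyl group, joined through its carbonyl carbon. C7 is an atom whose bonds change, so on the left-hand side the group sits directly on the ring carbon bonded to C5, and on the right-hand side directly on the end of the N1-C7 double bond. In the propanoyl member the carbonyl carbon stands next to C7 on both sides, with its oxygen one atom further off.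

Only the medium changes; the reaction energies stay electronic and at B3LYP-D3(BJ)/def2-SVP; two reaction energies within 1.0 kcal/mol of each other are too close to call; otherwise the more negative one is named as the lower; structures are not part of the comparison: reactants and products are the gas-phase ones in both media; both reaction energies are defined alike: the difference between the reactant and the product, each at its lowest located minimum, with the left-hand side subtracted. The ethyl member's reaction energy in the gas phase amounts to -10.2 kcal/mol, the propanoyl member's to -10.0 kcal/mol, 0.2 kcal/mol from each other: no lower member is named. In a conductor-like polarizable continuum model of acetonitrile, -9.7 kcal/mol is computed as the reaction energy of the ethyl member, -8.6 kcal/mol as that of the propanoyl member; the ethyl member's reaction energy is the lower of the two, by 1.1 kcal/mol. The difference, the propanoyl member's reaction energy less the ethyl member's, is what a formal exchange would cost or give: the propanoyl member's reaction forwards together with the ethyl member's backwards. Between the gas phase and the conductor-like model of acetonitrile the shifts in reaction energy are +0.5 kcal/mol for the ethyl member, +1.4 kcal/mol for the propanoyl member: the difference goes from +0.2 kcal/mol to +1.1 kcal/mol, a change of 0.9 kcal/mol. The count for this class covers 313 pairs built from 264 reactions: a reaction energy shifts by 0.9 kcal/mol in the median, a difference by 0.4 kcal/mol (sizes only); eight in ten differences change by 0.8 kcal/mol at most; 232 pairs can be ranked in the gas phase, and in the conductor-like model of acetonitrile the ranking is unchanged in 218, reversed in none and lost, as too close, in 14; the pairs counted for the class include this pair. For one more pair from the class, take the difference in the conductor-like model of acetonitrile to be its value in the gas phase: within 0.8 kcal/mol of that value eight times out of ten; the lower member stays the lower in 218 of 232 pairs that can be ranked; a difference changes by 0.4 kcal/mol in the median, a reaction energy on its own shifts by 0.9 kcal/mol: at least twice as much; what is measured is the change of medium, not the error of the continuum model. This pair: a change of 0.9 kcal/mol in the difference, outside the 0.8 kcal/mol that covers eight pairs in ten; no ranking can be given in the gas phase; in the conductor-like model of acetonitrile the ethyl member is the lower.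

How often such an estimate holds was counted on some computed cases of the class; for further cases it may hold less often.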